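`C/[N:7]=[N+:9](\C)[N-:5]C(=O)C(F)(F)F.C1C[CH:6]=[CH:3]O1`

What has to be made and broken here? Look for N7-C6, N5-C3, N7-N9 and C6-C3 in `C/[N:7]=[N+:9](\C)[N-:5]C(=O)C(F)(F)F.C1C[CH:6]=[CH:3]O1>>C[N:7]1[N:9](C)[N:5](C(=O)C(F)(F)F)[C@@H:3]2OCC[C@H:6]12`. As drawn, from left to right, this step is a 1,3-dipolar cycloaddition of an azimine to an alkene. What is the azimine? It is a chain of three nitrogens, N7, N9 and N5. N7 carries a methyl group and is double-bonded to N9. N9 bears the formal positive charge and a second methyl group. N5 bears the formal negative charge and a trifluoroacetyl group, bonded through its carbonyl carbon. And the alkene? Its double bond is C6-C3, in a five-membered ring of four carbons and one oxygen. C3 is bonded to that ring oxygen, and C6 to a ring methylene carbon. Each of these two alkene carbons carries one hydrogen. What has to happen at the ends of the chain? Two bonds form: N7-C6 closes at one end and N5-C3 at the other. N7-N9 drops to a single bond, C6-C3 drops to a single bond, and no bond breaks. What do you get? In the product, N7, N9, N5, C3 and C6 make a new five-membered ring, and it shares C6-C3 with the oxygen ring. N9 ends as a neutral nitrogen with three single bonds, and you will find no formal charges left. C3 now holds both the ring oxygen and N5, while C6 holds N7 and the ring methylene carbon. Every structure stays as optimised in the gas phase; a solvent model changes the energy alone; the barriers told here are electronic energies, all at B3LYP-D3(BJ)/def2-SVP; as its zero a barrier has the separated molecules. This step's barrier is 6.5 kcal/mol in a conductor-like polarizable continuum model of acetonitrile and 6.1 kcal/mol in the SMD (solvation model based on density) continuum model of acetonitrile, and the shift is -0.4 kcal/mol. Among the steps counted for the class, 224 in all, this change of model moves the barrier by -0.7 kcal/mol in the median; -1.2 kcal/mol to -0.3 kcal/mol covers eight of ten steps; this step is one of the counted; it lies within that span. Should a further step of the class come up, take 0.7 kcal/mol off the value in the conductor-like model of acetonitrile, and the result estimates that step's barrier in the SMD model of acetonitrile; the margin that goes with the estimate is 0.5 kcal/mol, the farthest that the span runs from its median; no error of a continuum model is in that margin, only the spread of the shift; the margin of this class is larger than half of its median shift (0.5 kcal/mol against 0.7 kcal/mol): in eight of ten counted steps the barrier shifts the same way, by -1.2 kcal/mol at one end and -0.3 kcal/mol at the other. For the step at hand, 6.5 kcal/mol less 0.7 kcal/mol gives 5.8 kcal/mol; computed in the SMD model of acetonitrile, the barrier is 6.1 kcal/mol; the two lie 0.3 kcal/mol apart, inside the margin; the barrier in the conductor-like model of acetonitrile, left as it is, lies 0.4 kcal/mol from the value computed in the SMD model of acetonitrile. The transition state computed for this step is the endo one. On the same geometries the more reliable ωB97M-V/def2-TZVP puts this step's gas-phase barrier 10.0 kcal/mol higher than B3LYP-D3(BJ)/def2-SVP does.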